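Which bonds have to be made, and which broken, in `FC(F)[C:3]([CH:10]=[C:5]=[O:2])=[O:4].C[C:9]#[C:6]C>>C[c:9]1[o:4][c:3](C(F)F)[cH:10][c:5](=[O:2])[c:6]1C`?

The step drawn here, read from left to right, is a [4+2] cycloaddition of an alpha-oxoketene with an alkyne to a 4H-pyran-4-one.

What does the oxoketene bring? In `FC(F)[C:3]([CH:10]=[C:5]=[O:2])=[O:4]`, C10 bears one hydrogen and is double-bonded to C5, and C5 is double-bonded to O2; these three atoms are the ketene unit. C10 is singly bonded to C3, the carbon of a ketone group whose oxygen is O4. C3 also bears the difluoromethyl group, a carbon with two fluorines and one hydrogen.

What does the alkyne bring? In `C[C:9]#[C:6]C`, a triple bond joins C9 and C6, and each of these two carbons bears one methyl group. The molecule has no other atoms apart from the hydrogens of those methyl groups. Neither reactant carries a formal charge as drawn.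

Which atoms take a new partner? The connected stretch O4, C3, C10, C5 of the oxoketene has O4 and C5 at its two ends, and the alkyne supplies C9 and C6. Two bonds form: O4-C9 joins the ketone oxygen to one alkyne carbon, and C5-C6 joins the central ketene carbon to the other. The drawing shows no bond that breaks.

What becomes of the bonds already there? O4-C3 drops to a single bond, and C10-C5 drops to a single bond. C3-C10 rises to a double bond. The triple bond C9-C6 becomes a double bond.

What is new in the product? `C[c:9]1[o:4][c:3](C(F)F)[cH:10][c:5](=[O:2])[c:6]1C` has a six-membered ring of O4, C3, C10, C5, C6 and C9, with O4 now bearing two carbons and C5 now a ring carbon that bears O2 as its ketone oxygen.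

In this class two molecules meet at the saddle point; level, geometries and harmonic frequencies: B3LYP-D3(BJ)/def2-SVP; ideal gases, 298.15 K, 1 atm each; barriers count from the separated molecules. The Gibbs free energy of activation is the electronic barrier plus the changes in zero-point energy and thermal enthalpy, plus the entropy term, which is minus the temperature times the change in entropy. In electronic energy 12.4 kcal/mol, in free energy 26.1 kcal/mol: this reaction's correction comes to +13.7 kcal/mol. The entropy term alone comes to +13.1 kcal/mol: at the saddle point two molecules move as one unit, and free motion has turned into vibration. Four in five of 239 counted reactions of the class show a correction from +11.4 kcal/mol to +13.9 kcal/mol, median +12.7 kcal/mol; here it lies inside that range. For a further reaction of the class: its electronic barrier plus 12.7 kcal/mol, margin 1.3 kcal/mol: enough in at least four of five counted reactions. 12.4 kcal/mol plus 12.7 kcal/mol makes 25.1 kcal/mol; computed: 26.1 kcal/mol; the gap, 1.0 kcal/mol, lies inside the margin. B3LYP-D3(BJ)/def2-SVP puts this step's electronic barrier too low: on the same geometries ωB97M-V/def2-TZVP gives 19.6 kcal/mol.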